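`C/[N+:4]([CH2-:6])=[CH:5]\C#N.CC(C)(C)[C:1]#[CH:3]`

Student: How do I follow this ring closure from the two starting molecules to the product, and what is there to look at on the way?

Tutor: Start with the bonds. Two new bonds are made, C5-C3 and C6-C1, and none is listed as broken. The whole reaction is `C/[N+:4]([CH2-:6])=[CH:5]\C#N.CC(C)(C)[C:1]#[CH:3]>>CC(C)(C)[C:1]1=[CH:3][C@H:5](C#N)[N:4](C)[CH2:6]1`. One starting molecule is `C/[N+:4]([CH2-:6])=[CH:5]\C#N`: here N4 carries the positive formal charge and a methyl group, C6 is the methylene end with the negative formal charge, and C5 carries the cyano group. The other is `CC(C)(C)[C:1]#[CH:3]`, an alkyne in which C1 bears the tert-butyl group and C3 bears a hydrogen. In the product `CC(C)(C)[C:1]1=[CH:3][C@H:5](C#N)[N:4](C)[CH2:6]1` the atoms C1, C3, C5, N4 and C6 make up a ring of five members. The triple bond C3-C1 drops to a double bond in the drawing, and the double bond N4-C5 drops to a single bond.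

That leaves several things open. Where do the atoms stand near the reactant end of the path? Where on the path does the transition state lie, and how high is it? Which of the two new bonds has come further there? Does the path have one stage or several?

Two conventions are needed for this. On the bonding side, by bond order is meant the Wiberg bond order in the IAO basis, by charge the IAO charge. On the energy side, unless something else is named, an energy here is an electronic energy at B3LYP-D3(BJ)/def2-SVP in the gas phase, and a barrier is counted from the complex of the two partners.

Now walk the path from the reactant end, and look at the two pairs of carbon atoms that have to meet. In the calculation, at 2% of the stretch of the path in which the bonds change the electronic energy at B3LYP-D3(BJ)/def2-SVP in the gas phase is 4.6 kcal/mol above the complex of the two partners, with C5-C3 at 2.78 Å (bond order 0.05), C6-C1 at 2.87 Å (0.05).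

Next, look for the top of the profile. As computed, the transition state lies at 35% of the stretch of the path in which the bonds change. Keep your eye on the same two carbon-carbon distances at that place: at 35% of the stretch of the path in which the bonds change the electronic energy at B3LYP-D3(BJ)/def2-SVP in the gas phase is 8.6 kcal/mol above the complex of the two partners, with C5-C3 at 2.44 Å (bond order 0.22), C6-C1 at 2.43 Å (0.24). How do the two new bonds compare there? The bond orders say that at the transition state, C6-C1 and C5-C3 are about equally far along. As for the place of the saddle point among the bond changes, judged by how far the bond changes have come, the transition state is early.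

How high is it, then? The geometry's own method yields a barrier in electronic energy above the complex of the two partners at B3LYP-D3(BJ)/def2-SVP in the gas phase that comes to 8.6 kcal/mol. A single-point energy on the same geometry gives a barrier in electronic energy above the complex of the two partners at ωB97M-V/def2-TZVP//B3LYP-D3(BJ)/def2-SVP in the gas phase that comes to 9.2 kcal/mol.

Beyond the top, ask where each new bond passes the midpoint of its change. For one of them, C5-C3 reaches half of its change at 55% of the stretch of the path in which the bonds change. For its partner, C6-C1 reaches half of its change at 53% of that stretch. On the number of stages, the path runs in one stage.

Last, go to the product end and look once again at the two ring-closing bonds and at the energy: at 98% of the stretch of the path in which the bonds change the electronic energy at B3LYP-D3(BJ)/def2-SVP in the gas phase is 46.9 kcal/mol below the complex of the two partners, with C5-C3 at 1.66 Å (bond order 0.92), C6-C1 at 1.59 Å (0.96).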